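`Clc1cccc(C[C:9]#[CH:5])c1.C1CO[BH:3]O1`

The alkyne end of the first molecule is a terminal carbon, C5, which carries one hydrogen and is joined by a triple bond to C9. C9 also carries a methylene group, and that methylene links it to a benzene ring with a chlorine atom in the meta position. The second molecule is a five-membered ring built from one boron, two oxygens and two carbons. Its boron atom, B3, stands between the two ring oxygens and carries one hydrogen, H3. Those are the groups next to the reacting atoms: a hydrogen and a methylene group on the two alkyne carbons, two oxygens and a hydrogen on boron.

The reaction as drawn is `Clc1cccc(C[C:9]#[CH:5])c1.C1CO[BH:3]O1>>Clc1cccc(C/[CH:9]=[CH:5]/[B:3]2OCCO2)c1`. As drawn, from left to right, this step is a hydroboration of an alkyne by a free monomeric borane, boron and hydrogen adding to one side over four centres.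

Reading the two sides against each other, C5-B3 forms, C9-H3 forms and B3-H3 breaks. Two bonds form and one breaks. On the right-hand side C5 and C9 are joined by a double bond, with the ring boron on C5 and the former H3 on C9. C5 keeps its own hydrogen, and C9 keeps its methylene group. The boron keeps both ring oxygens, and the ring stays whole.

Now the path, from the reactant end onward. Unless something else is named, an energy here is an electronic energy at B3LYP-D3(BJ)/def2-SVP in the gas phase and a barrier is counted from the complex of the two partners. Bond orders are Wiberg bond orders in the IAO basis.

Where do C5, B3, C9 and H3 stand partway up the climb? The point at 24% of the stretch of the path in which the bonds change has an electronic energy at B3LYP-D3(BJ)/def2-SVP in the gas phase of 30.2 kcal/mol above the complex of the two partners, with 1.99 Å for C5-B3 (bond order 0.30), 2.10 Å for C9-H3 (0.01), 1.22 Å for B3-H3 (0.88).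

How high is the saddle point that the path crosses? In the calculation, the climb comes to a barrier of 38.7 kcal/mol at B3LYP-D3(BJ)/def2-SVP in the gas phase, in electronic energy, above the complex of the two partners. Beside it stands a barrier of 38.6 kcal/mol at ωB97M-V/def2-TZVP//B3LYP-D3(BJ)/def2-SVP in the gas phase, in electronic energy, above the complex of the two partners.

Where on the stretch does the saddle point lie? The transition state comes at 42% of the stretch of the path in which the bonds change.

How far have the bonds that form and break come at that transition state? The three forming and breaking bonds have made 34% of their change in bond order at the transition state, on average: by that measure (under 40% early, over 60% late) it is early; where it lies on the way, in per cent of the stretch, is another measure. Along the path the bonds change in one stage.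

Where do C5-B3, C9-H3 and B3-H3 stand on the other side of the transition state? The point at 97% of the stretch of the path in which the bonds change has an electronic energy at B3LYP-D3(BJ)/def2-SVP in the gas phase of 9.7 kcal/mol below the complex of the two partners, with 1.53 Å for C5-B3 (bond order 0.96), 1.11 Å for C9-H3 (0.88), 1.96 Å for B3-H3 (0.04). The path goes on beyond the point at 97% of that stretch: the energy there is still 35.5 kcal/mol above the minimum at the product end of the path. The calculation gives a reaction energy of -45.2 kcal/mol at B3LYP-D3(BJ)/def2-SVP in the gas phase, in electronic energy, between the minima at the two ends of the path.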